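Start with the drawing: `C[C@](c1ccc(Cl)cc1)(c1nc2ccccc2s1)[OH:4].CC(C)[C:7](=O)[n+:5]1ccc(N2CCCC2)cc1.CC(=O)[O-:2]>>CC(C)[C:7](=O)[O:4][C@@](C)(c1ccc(Cl)cc1)c1nc2ccccc2s1.CC(=O)[OH:2].c1c[n:5]ccc1N1CCCC1`.

O4 carries H4 and sits on a carbon that also holds a methyl group, a para-chlorophenyl ring and a benzothiazole ring. That carbon has no hydrogen on it, so the substrate is a tertiary alcohol, and it is a stereocentre. The bond from O4 to this carbon stays intact in the drawing. C7 is the carbonyl carbon of the isobutyryl pyrrolidinopyridinium. It carries an isopropyl group and its carbonyl oxygen, and it is bonded to N5. N5 is the ring nitrogen of a six-membered ring and bears the formal positive charge, and the five-membered pyrrolidine ring stands on the ring carbon opposite N5. O2 is the acetate oxygen with the formal negative charge.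

The drawing shows an acyl transfer from an acyl pyridinium ion to an alcohol, with a carboxylate taking the proton.

At C7, the O4-C7 bond forms and the C7-N5 bond breaks. At the hydrogen, the O4-H4 bond breaks and the H4-O2 bond forms. That leaves plain questions for a chemist looking at this drawing. How close are O4 and C7 at the saddle point? Has N5 left C7 there? Where does H4 stand: on O4, on O2, or between them? And how high is the barrier?

For the bonds that have to go, the computation yields a C7-N5 distance of 1.46 Å at the reactant end and an O4-H4 distance of 1.00 Å at the reactant end. The saddle point shows lengths of 1.82 Å for O4-C7 and 1.01 Å for H4-O2 and 1.55 Å for C7-N5 and 1.70 Å for O4-H4. The products have O4-C7 at 1.35 Å at the product end and an H4-O2 distance of 0.98 Å in the path's last minimum.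

Distances are one thing, and the bonding itself is another. Here GFN2-xTB yielded the Wiberg bond orders. What do the two bonds at C7 look like at the transition state? The optimised structure has a bond order of 0.46 for O4-C7 at the transition state and a bond order of 0.78 for C7-N5. And what about the two bonds to the moving hydrogen? Its partners show a bond order of 0.76 for H4-O2 and a bond order of 0.08 for O4-H4.

Now the energy of the step. In what follows, the measure is gas-phase electronic energy, from the path's first minimum; at the reactant end the molecules lie together as one complex. The origin of both energies and geometries is OrbMol v2, a neural network potential. The potential mimics ωB97M-V/def2-TZVPD. A small network taught on related steps at the potential's target DFT level corrected each electronic energy. The calculation yields a 16.0 kcal/mol barrier. Where does the step finish? It comes out with a -11.9 kcal/mol reaction energy from the first minimum to the last, where the products stay together as one complex. The start is one located arrangement of the partners, in one conformer, which need not be the lowest. The electronic energies include no zero-point energy, while a hydrogen moves in this step. The drawing leaves out a hydrogen bond from the former H4 to a carbonyl oxygen, present at the end. The path ends with the pyridine off the carbon, and a shallow adduct in between cannot be ruled out at the reference level.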